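Notes to self on the fragmentation `N#[C:6]/[C:1](N)=[C:4](/N)[C:8]#N>>N[C:1]#[C:4]N.N#[C:6][C:8]#N`. Start with what the drawing shows. The reactant `N#[C:6]/[C:1](N)=[C:4](/N)[C:8]#N` is an alkene, C1 and C4, and each alkene carbon carries one amino group and one cyano group. The cyano carbon on C1 is C6, the cyano carbon on C4 is C8. The two cyano groups are drawn on the same side of the double bond, and so are the two amino groups.

The products are `N[C:1]#[C:4]N`, which keeps C1, C4 and both amino groups, and `N#[C:6][C:8]#N`, in which the two cyano groups are joined carbon to carbon. Reading off the bond changes: C1-C6 breaks, C4-C8 breaks, and C8-C6 forms. The bond between the two alkene carbons is drawn double in the reactant and triple in the product. At the saddle point the reacting atoms C1, C6, C8 and C4 form a ring of four atoms.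

Two single bonds to carbon are given up and one comes back. How high is the barrier for that, and how does the number depend on the level chosen for the energy?

Convention before any energy: barriers are counted from the minimum at the reactant end of the path; unless something else is named they are given in electronic energy, in the gas phase, at B3LYP-D3(BJ)/def2-SVP. All stationary points were optimised at that level, and every other level is a single point on those structures.

For the geometry's own level the calculation finds a 92.5 kcal/mol barrier in electronic energy above the minimum at the reactant end of the path at B3LYP-D3(BJ)/def2-SVP in the gas phase. The accompanying result for the products' side is a reaction energy in electronic energy between the minima at the two ends of the path at B3LYP-D3(BJ)/def2-SVP in the gas phase that comes to 52.7 kcal/mol.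

Next, the same name with the dispersion term left out. Here the energies give a 92.6 kcal/mol barrier in electronic energy above the minimum at the reactant end of the path at B3LYP/def2-SVP//B3LYP-D3(BJ)/def2-SVP in the gas phase. As for the shift, going from B3LYP-D3(BJ)/def2-SVP to B3LYP/def2-SVP//B3LYP-D3(BJ)/def2-SVP, in electronic energy in the gas phase, moves the barrier, counted from the minimum at the reactant end of the path, by 0.1 kcal/mol, which counts as about the same. Computed alongside it is a reaction energy in electronic energy between the minima at the two ends of the path at B3LYP/def2-SVP//B3LYP-D3(BJ)/def2-SVP in the gas phase that comes to 52.1 kcal/mol.

Then the third level, which differs in both parts of its name. The single points yield a 95.8 kcal/mol barrier in electronic energy above the minimum at the reactant end of the path at ωB97M-V/def2-TZVP//B3LYP-D3(BJ)/def2-SVP in the gas phase. With it comes a reaction energy in electronic energy between the minima at the two ends of the path at ωB97M-V/def2-TZVP//B3LYP-D3(BJ)/def2-SVP in the gas phase that comes to 54.9 kcal/mol. Against the geometry's own level, going from B3LYP-D3(BJ)/def2-SVP to ωB97M-V/def2-TZVP//B3LYP-D3(BJ)/def2-SVP, in electronic energy in the gas phase, raises the barrier, counted from the minimum at the reactant end of the path, by 3.3 kcal/mol.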